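Start with what sits on the reacting atoms in `CO[c:1]1o[cH:9][cH:6][cH:4]1.c1cncc(C[CH:3]=[O:5])c1>>CO[C@@:1]12O[C@@H:9]([CH:6]=[CH:4]1)[O:5][C@H:3]2Cc1cccnc1`. C1 of the five-membered ring carries the methoxy group and is bonded to the ring oxygen, which also joins C9. C3 is the aldehyde carbon, double-bonded to O5, and its other neighbour is the methylene group that leads to the pyridine ring. Which bonds must change? C1-C3 forms, and C9-O5 forms. C3-O5 drops to a single bond, C1-C4 and C6-C9 each drop to a single bond, and C4-C6 rises to a double bond. The step drawn here, read from left to right, is a hetero-Diels-Alder reaction of a diene with a heterodienophile. At the transition state the reacting atoms form a ring of six atoms, and the arrangement is endo.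

What would you expect from these structures alone? The forecaster reasoned, mistakenly, that the methoxy group would make C1 the most electron-rich end of the diene; a donor on C1 in fact makes the far end, C9, the electron-rich one. On that mistaken premise it expected C1 to attack C3 the way an enol ether would attack an aldehyde, though an enol ether attacks through its beta carbon, not the one that bears the oxygen. The pyridylmethyl arm on C3 should give the carbonyl group no electronic help. And where should the step end? The forecaster reasoned that losing a carbon-oxygen pi bond and the aromatic stabilisation of the ring would cost energy. It expected two new sigma bonds and two oxygens on C1 to repay part of that cost, and it expected the balance to run downhill.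

Now to the calculation: the level is ωB97M-V/def2-TZVP//B3LYP-D3(BJ)/def2-SVP in the gas phase, the energies are given in electronic energy and a barrier is counted from the separated molecules, unless something else is named. For this saddle point you get a barrier that comes to 23.5 kcal/mol in electronic energy above the separated molecules at ωB97M-V/def2-TZVP//B3LYP-D3(BJ)/def2-SVP in the gas phase. The blind forecast of 23.0 kcal/mol for the barrier in electronic energy above the separated molecules at ωB97M-V/def2-TZVP//B3LYP-D3(BJ)/def2-SVP in the gas phase turned out 0.5 kcal/mol too low, which counts as a hit.

From where do you count? The second starting point is the complex of the two partners, and there the calculation has a barrier that comes to 30.5 kcal/mol in electronic energy above the complex of the two partners at ωB97M-V/def2-TZVP//B3LYP-D3(BJ)/def2-SVP in the gas phase. Counted from the complex of the two partners the barrier in electronic energy at B3LYP-D3(BJ)/def2-SVP in the gas phase is 9.3 kcal/mol higher than counted from the separated molecules. One caution: in a basis of this size each partner borrows the other's basis functions once the two are close, which lowers the complex and the transition state by a few kcal/mol against the separated molecules (basis-set superposition).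

Now keep the structures and change the level. Level after level on the same structures (the saddle point and the minima on both sides, from B3LYP-D3(BJ)/def2-SVP), the barrier in electronic energy above the separated molecules in the gas phase reads 20.7 kcal/mol at B3LYP-D3(BJ)/def2-SVP, 25.0 kcal/mol at B3LYP-D3(BJ)/def2-TZVP, 20.4 kcal/mol at M06-2X/6-31G(d), 26.3 kcal/mol at ωB97X-D/def2-TZVP and 23.5 kcal/mol at ωB97M-V/def2-TZVP. How far does each level move the number? From B3LYP-D3(BJ)/def2-SVP to B3LYP-D3(BJ)/def2-TZVP//B3LYP-D3(BJ)/def2-SVP the barrier, counted from the separated molecules, rises by 4.3 kcal/mol; both barriers are in electronic energy in the gas phase. Next, from B3LYP-D3(BJ)/def2-SVP to M06-2X/6-31G(d)//B3LYP-D3(BJ)/def2-SVP the barrier, counted from the separated molecules, moves by 0.3 kcal/mol: the two values count as about the same; both barriers are in electronic energy in the gas phase. Then, from B3LYP-D3(BJ)/def2-SVP to ωB97X-D/def2-TZVP//B3LYP-D3(BJ)/def2-SVP the barrier, counted from the separated molecules, rises by 5.6 kcal/mol; both barriers are in electronic energy in the gas phase.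

Where does the step lead? The step has a reaction energy of -2.5 kcal/mol in electronic energy between the separate, relaxed molecules of the two sides at ωB97M-V/def2-TZVP//B3LYP-D3(BJ)/def2-SVP in the gas phase. The blind forecast of -7.0 kcal/mol for the reaction energy in electronic energy between the separate, relaxed molecules of the two sides at ωB97M-V/def2-TZVP//B3LYP-D3(BJ)/def2-SVP in the gas phase turned out 4.5 kcal/mol too low. The path shows a reaction energy of 4.8 kcal/mol in electronic energy between the minima at the two ends of the path at ωB97M-V/def2-TZVP//B3LYP-D3(BJ)/def2-SVP in the gas phase. The same path also shows a reaction energy of 11.2 kcal/mol in electronic energy between the minima at the two ends of the path at B3LYP-D3(BJ)/def2-SVP in the gas phase.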